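The forecaster could see the structures and the bonds that change; it could see no number from the calculation. On the page the step is `COC(=O)[C:8]1=[CH:2][C@@H:9]2C[C@H](Cl)[C@H:6]1[O:4][C:7]2=O>>COC(=O)[C:8]1=[CH:6][C@@H](Cl)C[CH:9]=[CH:2]1.O=[C:7]=[O:4]`. The step drawn here, read from left to right, is a retro-Diels-Alder loss of carbon dioxide from the bicyclic adduct of a 2-pyrone and an alkene. The reactant is built on a six-membered carbon ring. A lactone bridge of O4 and C7 spans that ring from C6 to C9, the ester group stands on C8, and C8 carries a double bond to C2. Chlorine stands on the ring carbon next to C6. Reading across the arrow, C9-C7 and C6-O4 break, and C7 leaves with O4 as carbon dioxide. O4-C7 rises to a double bond, C9-C2 and C8-C6 each rise to a double bond, and C2-C8 drops to a single bond.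

From those drawings the forecaster reasoned that two bonds must weaken before the new conjugation is realized, and it guessed a figure for the barrier on that ground. The forecaster reasoned that the ester group on C8 should support C6 as the new conjugated system develops. It thought C6-O4 would lengthen readily. It thought C9-C7 would need help to break, being a bond from an aliphatic carbon to a carbonyl carbon. The forecaster guessed one length for each of these bonds at the transition state. The forecaster assumed that the step would release a lot of energy, and it concluded that the transition state should lie early.

Now the optimised structures, starting with the bond to the carbonyl carbon. The calculation gives C9-C7 at 1.53 Å at the reactant end of the path and C9-C7 at 1.80 Å at the transition state. The forecast of 2.20 Å for C9-C7 proved 0.40 Å too long. For the carbon-oxygen bond the same two points give C6-O4 at 1.45 Å at the reactant end of the path and C6-O4 at 2.16 Å at the transition state. The forecast of 2.05 Å for C6-O4 proved 0.11 Å too short, which counts as a hit.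

A chemist reading this next asks how much of each bond remains at the top of the pass. Charges are IAO charges and bond orders are Wiberg bond orders in the IAO basis, at B3LYP-D3(BJ)/def2-SVP. The breaking pair shows C9-C7 with a bond order of 0.57 at the transition state and C6-O4 with a bond order of 0.27. The ring shows C9-C2 with a bond order of 1.30, C8-C6 with a bond order of 1.38 and C2-C8 with a bond order of 1.38. The leaving carbon dioxide unit has O4-C7 with a bond order of 1.50. How far along does that put the step? C9-C7 has made 39% of its change in bond order, and C6-O4 has made 70% of its change in bond order. The two breaking bonds have made 54% of their change in bond order on average. The blind forecast that the transition state would be early does not hold: this is a central transition state. The path runs in one stage, and at the transition state, C6-O4 is further along than C9-C7.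

That leaves the energy, starting with where the two ends of the path sit. Unless something else is named, an energy here is an electronic energy at M06-2X/def2-TZVP on geometries from B3LYP-D3(BJ)/def2-SVP in the gas phase and a barrier is counted from the minimum at the reactant end of the path. The balance of the whole step comes to a -8.4 kcal/mol reaction energy at M06-2X/def2-TZVP//B3LYP-D3(BJ)/def2-SVP in the gas phase, in electronic energy, between the minima at the two ends of the path. Does the medium matter for the climb? At B3LYP-D3(BJ)/def2-SVP, in electronic energy, the SMD (solvation model based on density) continuum model of acetonitrile in place of the gas phase moves the barrier, counted from the reactant at its lowest located minimum, by 0.2 kcal/mol: the two values count as about the same. At B3LYP-D3(BJ)/def2-SVP, in electronic energy, the SMD (solvation model based on density) continuum model of toluene in place of the gas phase moves the barrier, counted from the reactant at its lowest located minimum, by 0.2 kcal/mol: the two values count as about the same. The last thing the calculation has to give is the climb itself. Keeping the structures of the saddle point and of the minima on both sides as B3LYP-D3(BJ)/def2-SVP gave them, the barrier in electronic energy above the minimum at the reactant end of the path in the gas phase is 32.0 kcal/mol at B3LYP-D3(BJ)/def2-SVP, 35.2 kcal/mol at PBE0-D3(BJ)/def2-TZVP, 38.7 kcal/mol at ωB97M-V/def2-TZVP, 36.7 kcal/mol at ωB97X-D/def2-TZVP and 39.2 kcal/mol at M06-2X/def2-TZVP. The blind forecast of 30.0 kcal/mol for the barrier in electronic energy above the minimum at the reactant end of the path at M06-2X/def2-TZVP//B3LYP-D3(BJ)/def2-SVP in the gas phase proved 9.2 kcal/mol too low.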